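`C[C:9](=[O:7])[O:3][C@@H:5](C#N)[CH2:2]C(F)(F)F`

Trust nothing but the drawing for now. C5 carries the cyano group and the ester oxygen O3. Its neighbour C2 carries the trifluoromethyl group and the hydrogen H2. O3 is joined to C9, and C9 bears the carbonyl oxygen O7 and a methyl group. The step as drawn: `C[C:9](=[O:7])[O:3][C@@H:5](C#N)[CH2:2]C(F)(F)F>>C[C:9]([OH:7])=[O:3].N#C/[CH:5]=[CH:2]\C(F)(F)F`. The step drawn here, read from left to right, is an ester pyrolysis (syn elimination of an acid from a carboxylic or carbonic ester).

What must change can be read from the two sides. H2-O7 forms, H2-C2 breaks and C5-O3 breaks. C2-C5 gains double-bond character, O3-C9 rises to a double bond and C9-O7 drops to a single bond. H2, C2, C5, O3, C9 and O7 make up a ring of six atoms at the transition state.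

The forecaster expected one saddle point with no intermediate and a path in one stage. It reasoned that the cyano group would disfavor positive charge at C5. It thought that the trifluoromethyl group would make H2 acidic and would stabilize negative charge at C2. The forecaster concluded that H2-C2 would loosen before H2-O7 tightened. C5-O3 cleavage was expected to trail behind them both. The transition state should lie late because the hydrogen would have to be largely transferred before C5-O3 gave way. The forecaster argued that the cyano group would raise the cost of the carbon-oxygen cleavage and that the trifluoromethyl group would lower the cost of the hydrogen transfer. It concluded that the barrier should stand somewhat above that of the unsubstituted case.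

Unless something else is named, barriers are counted from the minimum at the reactant end of the path and given in electronic energy, in the gas phase, at B3LYP-D3(BJ)/def2-SVP. And charges are IAO charges and bond orders are Wiberg bond orders in the IAO basis.

Where does H2 stand between C2 and O7 on the climb? The point at 4% of the stretch of the path in which the bonds change has an electronic energy at B3LYP-D3(BJ)/def2-SVP in the gas phase of 17.6 kcal/mol above the minimum at the reactant end of the path, with 1.78 Å for H2-O7 (bond order 0.05), 1.09 Å for H2-C2 (0.86), 1.52 Å for C5-O3 (0.88).

Where does the transition state lie? The transition state lies at 46% of the stretch of the path in which the bonds change. The blind forecast that the transition state would be late does not hold: judged by how far the bond changes have come at the transition state, 54% on average (under 40% early, over 60% late), the transition state is central; the per cent of the stretch says where it lies on the way, which is another measure.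

Do H2-C2, H2-O7 and C5-O3 change together or one after the other? H2-C2 is half changed at 44% of the stretch of the path in which the bonds change, H2-O7 is half changed at 45% of that stretch, and C5-O3 is half changed at 47% of that stretch.

Which of the two bonds to H2 has come further at the transition state? At the transition state, H2-C2 and H2-O7 are about equally far along. As for the sequence, the blind forecast that H2-C2 would change before H2-O7 along the path stays open: the calculation does not settle it. Now the shape of the path: the forecast that the path would run in one stage holds: along the path the bonds change in one stage.

What do H2-O7, H2-C2 and C5-O3 look like a step further along? The point at 50% of the stretch of the path in which the bonds change has an electronic energy at B3LYP-D3(BJ)/def2-SVP in the gas phase of 45.3 kcal/mol above the minimum at the reactant end of the path, with 1.11 Å for H2-O7 (bond order 0.55), 1.50 Å for H2-C2 (0.28), 1.87 Å for C5-O3 (0.40).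

From the point at 50% of that stretch the energy has 35.0 kcal/mol yet to fall to the minimum at the product end of the path. The calculation gives a reaction energy of 10.3 kcal/mol between the minima at the two ends of the path, in electronic energy at B3LYP-D3(BJ)/def2-SVP in the gas phase.

How high is the saddle point? One answer is a barrier of 50.6 kcal/mol above the minimum at the reactant end of the path, in electronic energy at ωB97M-V/def2-TZVP//B3LYP-D3(BJ)/def2-SVP in the gas phase. The other is a barrier of 46.2 kcal/mol above the minimum at the reactant end of the path, in electronic energy at B3LYP-D3(BJ)/def2-SVP in the gas phase. The blind forecast of 45.0 kcal/mol for the barrier in electronic energy above the minimum at the reactant end of the path at B3LYP-D3(BJ)/def2-SVP in the gas phase turned out 1.2 kcal/mol too low, which counts as a hit.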